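`C[CH:11](C)[CH2:4][N+:5](C)(C)[O-:8]`

Notes to self on four syn eliminations from one isobutyl skeleton. Start with what is drawn. C11 carries two methyl groups and H11, and it is joined to the methylene carbon C4. C4 is joined to position 5, and that is where the members differ. The amine oxide member is `C[CH:11](C)[CH2:4][N+:5](C)(C)[O-:8]`, with a formal plus on N5 and a formal minus on O8; its labelled reaction is `C[CH:11](C)[CH2:4][N+:5](C)(C)[O-:8]>>C[C:11](C)=[CH2:4].C[N:5](C)[OH:8]`. The methyl selenoxide member is `C[CH:11](C)[CH2:4][Se@:5](C)=[O:6]`, the methyl sulfoxide member `C[CH:11](C)[CH2:4][S@:5](C)=[O:13]`, and the xanthate member `CS[C:12](=[S:2])[O:5][CH2:4][CH:11](C)C`.

Shared events: H11-C11 breaks, the bond from C4 to position 5 breaks, H11 ends up on a heteroatom of the departing fragment, and C11-C4 rises to a double bond. The alkene product is `C=C(C)C` each time.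

Grouping by the drawing. In three members the atom that takes H11 is an oxygen sitting directly on position 5: O8 on N5, O6 on Se5, O13 on S5. The reacting atoms then form a ring of five. In the xanthate member position 5 is itself an oxygen, and H11 goes to the thiocarbonyl sulfur S2, which is one atom further out, across C12. That gives a ring of six, and H11-S2 forms while C4-O5 breaks.

What would one expect without numbers? The forecaster reasoned that the hydrocarbon part is common to all and that the ordering should come from the leaving group alone. It expected the selenoxide to be easiest, with a long weak bond from carbon to selenium and a strongly basic oxygen. The forecaster thought the amine oxide should come next, its charged oxide being expected to make up for a stiffer bond from carbon to nitrogen. The sulfoxide should sit clearly above both, with a stronger bond to carbon and an oxygen that the forecaster judged less basic. The xanthate was expected to be hardest: the forecaster argued that a soft thiocarbonyl sulfur would be a weak base, that the carbon-oxygen bond would be the strongest of the four, and that the gain from the new carbonyl would arrive only near the end.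

On conventions: what follows is electronic energy at M06-2X/def2-TZVP on geometries from B3LYP-D3(BJ)/def2-SVP in the gas phase wherever nothing else is named, with each barrier counted from the reactant at its lowest located minimum. On the ranking, the forecast that the barriers would rise in the order the methyl selenoxide member, the amine oxide member, the methyl sulfoxide member and the xanthate member holds: in rising order of the barrier: the methyl selenoxide member, 26.7 kcal/mol; the amine oxide member, 29.0 kcal/mol; the methyl sulfoxide member, 36.8 kcal/mol; the xanthate member, 46.7 kcal/mol. At this level the spread comes out as a range of 20.0 kcal/mol between the lowest and the highest value of the barrier in the series.

Next, the saddle points themselves. For reading them, the bond orders are of Wiberg's kind, in the IAO basis, at B3LYP-D3(BJ)/def2-SVP. As to position on the path, the transition state is central in all four members. How far has the bond from C4 to position 5 come? In the calculation C4-Se5 stands at 45% of its change in bond order at the transition state of the methyl selenoxide member, and C4-N5 stands at 56% of its change in bond order at the transition state of the amine oxide member. Going on, C4-S5 stands at 52% of its change in bond order at the transition state of the methyl sulfoxide member, and C4-O5 stands at 61% of its change in bond order at the transition state of the xanthate member.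

Now the hydrogen transfer, taken from the accepting side: in rising order of the share of its change in bond order that the bond named has made at the transition state: the xanthate member, H11-S2, 32%; the methyl selenoxide member, H11-O6, 46%, and the methyl sulfoxide member, H11-O13, 48%, and the amine oxide member, H11-O8, 49%, about the same. From the giving side, in rising order of the share of its change in bond order that H11-C11 has made at the transition state: the xanthate member, 38%; the methyl selenoxide member, 48%, and the amine oxide member, 50%, and the methyl sulfoxide member, 50%, about the same. The geometry of that same bond gives, in rising order of the length of H11-C11 at the transition state: the xanthate member, 1.23 Å; the methyl selenoxide member, 1.30 Å, and the methyl sulfoxide member, 1.31 Å, and the amine oxide member, 1.33 Å, about the same.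

Particulars worth keeping per member. For the sulfoxide, H11-O13, H11-C11 and C4-S5 are about equally far along at the transition state of the methyl sulfoxide member. For the six-ring case, at the transition state of the xanthate member, H11-S2 is less advanced than C4-O5, and at the transition state of the xanthate member, H11-C11 is less advanced than C4-O5. Its saddle point shows lengths of 1.83 Å for H11-S2 and 1.23 Å for H11-C11 and 2.04 Å for C4-O5 at the transition state of the xanthate member.

Last quantity to set beside the barriers: the reaction energy. This level gives, in rising order of the reaction energy in electronic energy between the separate, relaxed molecules of the two sides at M06-2X/def2-TZVP//B3LYP-D3(BJ)/def2-SVP in the gas phase: the methyl selenoxide member, -1.7 kcal/mol; the amine oxide member, 3.2 kcal/mol; the xanthate member, 11.4 kcal/mol; the methyl sulfoxide member, 14.7 kcal/mol. Does the reaction energy go along with the barrier among these four?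

Among the four members, in five of the six pairs that differ in both, the lower barrier at M06-2X/def2-TZVP goes with the lower reaction energy between the separate, relaxed molecules of the two sides, in the other one with the higher.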